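Two molecules meet: `CC(C)[C:10](=[O:3])[CH:1]=[C:8]=[O:9]` and `C[C:7]#[CH:4]`. In the first, the acyl oxygen O3 is double-bonded to C10, and C10 also carries the isopropyl group. Beside C10 stands C1, a carbon with one hydrogen, and C1 is double-bonded to the ketene carbon C8, which in turn is double-bonded to O9. The chain O3, C10, C1, C8 thus has an oxygen at one end and a carbon bearing a further oxygen at the other. In the second molecule the triple bond joins C7, which carries the methyl group, to C4, which carries a hydrogen.

Where can the alkyne attach? Its two carbons can bridge the two ends of that chain, O3 and C8. Such a bridge closes a six-membered ring that holds one oxygen. The two ends of the alkyne are unlike, so there is a fork. On the substituted carbon at acyl oxygen path, drawn as `CC(C)[C:10](=[O:3])[CH:1]=[C:8]=[O:9].C[C:7]#[CH:4]>>CC(C)[c:10]1[o:3][c:7](C)[cH:4][c:8](=[O:9])[cH:1]1`, O3-C7 and C8-C4 form, and the product is `Cc1cc(=O)cc(C(C)C)o1`. On the substituted carbon at ketene carbon path, drawn as `CC(C)[C:10](=[O:3])[CH:1]=[C:8]=[O:9].C[C:7]#[CH:4]>>CC(C)[c:10]1[o:3][cH:4][c:7](C)[c:8](=[O:9])[cH:1]1`, O3-C4 and C8-C7 form, and the product is `C[c:7]1[cH:4][o:3][c:10](C(C)C)[cH:1][c:8]1=[O:9]`. Each drawing also reshapes the chain and the alkyne: O3-C10 drops to a single bond, C10-C1 rises to a double bond, C1-C8 drops to a single bond and C4-C7 drops from a triple to a double bond. Both products keep O9 on C8 and the isopropyl group on C10. They differ in the place of the methyl group, which stands beside the ring oxygen in the first product and beside C8 in the second.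

What would one expect from the structures alone? The forecaster reasoned that C8 would be the strongly electrophilic end of the chain and O3 its nucleophilic end. It reasoned that an electrophile should go to the terminal carbon C4 because the methyl group on C7 would stabilise the positive charge that develops. The forecaster expected that the path joining C8 to C4 and O3 to C7 would suit both molecules and would have the lower barrier. The forecaster thought that the rival path would leave charge on the terminal carbon without help from a methyl group. It guessed a figure for the gap between the two barriers.

The level is ωB97M-V/def2-TZVP//B3LYP-D3(BJ)/def2-SVP in the gas phase and the energies are given in electronic energy, unless something else is named; a barrier is counted from the separated molecules. On the two barriers, the blind forecast that the substituted carbon at acyl oxygen path would have the lower barrier holds: the barrier in electronic energy above the separated molecules at ωB97M-V/def2-TZVP//B3LYP-D3(BJ)/def2-SVP in the gas phase on the substituted carbon at ketene carbon path, 25.3 kcal/mol, is higher than that on the substituted carbon at acyl oxygen path, 20.4 kcal/mol. The blind forecast of 4.0 kcal/mol for the gap by which the substituted carbon at acyl oxygen path would lie below the other, both barriers taken in electronic energy above the separated molecules at ωB97M-V/def2-TZVP//B3LYP-D3(BJ)/def2-SVP in the gas phase, came out 0.9 kcal/mol too small, which counts as a hit.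

What do the two saddle points look like? Bond orders are Wiberg bond orders in the IAO basis, at B3LYP-D3(BJ)/def2-SVP. The substituted carbon at acyl oxygen path shows lengths of 2.32 Å for O3-C7 and 2.02 Å for C8-C4 at the transition state of the substituted carbon at acyl oxygen path. C8-C4 is further along than O3-C7 at the transition state of the substituted carbon at acyl oxygen path. The substituted carbon at ketene carbon path shows lengths of 2.19 Å for O3-C4 and 2.13 Å for C8-C7 at the transition state of the substituted carbon at ketene carbon path.

How far have the forming bonds come on each path? Set side by side, the mean share of their change in bond order that the two forming bonds have made at the transition state of the substituted carbon at acyl oxygen path, 23%, and that at the transition state of the substituted carbon at ketene carbon path, 24%, are about the same. How evenly do the two bonds share that progress? The synchronicity at the transition state of the substituted carbon at ketene carbon path, 0.73, is larger than that at the transition state of the substituted carbon at acyl oxygen path, 0.52. As for the place of the saddle point along the path, the transition state is early in both paths.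

Back at the energies, the barrier in electronic energy above the separated molecules at ωB97M-V/def2-TZVP//B3LYP-D3(BJ)/def2-SVP in the gas phase of the substituted carbon at ketene carbon path lies 4.9 kcal/mol above that of the substituted carbon at acyl oxygen path. The substituted carbon at acyl oxygen path is favoured over the substituted carbon at ketene carbon path, of the paths computed.

The products come next: the reaction energy in electronic energy between the separate, relaxed molecules of the two sides at ωB97M-V/def2-TZVP//B3LYP-D3(BJ)/def2-SVP in the gas phase on the substituted carbon at acyl oxygen path, -58.9 kcal/mol, is lower than that on the substituted carbon at ketene carbon path, -56.9 kcal/mol.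

The same two saddle points can be read a second way: the barrier in electronic energy above the separated molecules at B3LYP-D3(BJ)/def2-SVP in the gas phase on the substituted carbon at acyl oxygen path, 13.1 kcal/mol, is lower than that on the substituted carbon at ketene carbon path, 17.3 kcal/mol.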